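In the five-membered ring of the diene `Cl[C:2]1=[CH:6]C[CH:5]=[CH:7]1`, chlorine stands on C2, which is double-bonded to C6 and single-bonded to C7; C7 is double-bonded to C5, and a methylene group links C5 and C6. The dienophile `O=C[C:3](F)=[CH2:4]` carries a fluorine and a formyl group on C3, and its other alkene carbon, C4, is a bare methylene end. Two new bonds must form, and the atoms can pair in two ways. In the para set, C6-C4 and C5-C3 form; in the meta set, C6-C3 and C5-C4 form. With either pairing, C2-C7 rises to a double bond, while C6-C2, C7-C5 and C4-C3 each drop to a single bond. Each pairing can go exo or endo, and four paths leave the same two molecules: exo para to `O=C[C@]1(F)C[C@@H]2C[C@H]1C=C2Cl`, exo meta to `O=C[C@]1(F)C[C@H]2C=C(Cl)[C@@H]1C2`, endo para to `O=C[C@@]1(F)C[C@@H]2C[C@H]1C=C2Cl` and endo meta to `O=C[C@]1(F)C[C@@H]2C=C(Cl)[C@H]1C2`. At each transition state the reacting atoms form a ring of six atoms, and in all four the formyl group is s-cis to the reacting C4-C3 double bond.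

The forecaster reasoned that the formyl group and the fluorine would concentrate the accepting character of the dienophile on C4. It reasoned that chlorine would act as a lone-pair donor and enlarge the donating coefficient on the adjacent terminus C6. The best match should then join C6 to C4 and C5 to C3. The forecaster thought that the meta set would be a poorer orbital match and would join the substituted C3 to C6 beside the chlorine. The forecaster expected that both para paths would lie below both meta paths. Within each pair the forecaster reasoned that the endo arrangement would let the carbonyl carbon interact with the developing pi system at C2 and C7. It judged that the exo arrangement would forfeit that interaction and would bring the fluorine lone pairs against the diene electrons. The forecaster expected that endo would stay favoured by less than the regiochemical gap. The forecaster expected that the barriers would rise in the order endo para, exo para, endo meta and exo meta.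

The level is ωB97M-V/def2-TZVP//B3LYP-D3(BJ)/def2-SVP in the gas phase and the energies are given in electronic energy, unless something else is named; a barrier is counted from the separated molecules. For the sequence of the four barriers, the blind forecast that the barriers would rise in the order the endo para path, the exo para path, the endo meta path and the exo meta path does not hold: in rising order of the barrier in electronic energy above the separated molecules at ωB97M-V/def2-TZVP//B3LYP-D3(BJ)/def2-SVP in the gas phase: the exo para path, 11.4 kcal/mol; the exo meta path, 12.6 kcal/mol, and the endo para path, 12.7 kcal/mol, about the same; the endo meta path, 14.1 kcal/mol.

The geometries of the four saddle points come next, one pairing at a time. Within the para set, C6-C4 at the transition state of the exo para path, 2.01 Å, is shorter than C5-C3, 2.64 Å, and C6-C4 at the transition state of the endo para path, 2.01 Å, is shorter than C5-C3, 2.63 Å. The meta set has C5-C4 and C6-C3 as its new bonds. Here C6-C3 at the transition state of the exo meta path, 2.54 Å, is longer than C5-C4, 2.02 Å, and C6-C3 at the transition state of the endo meta path, 2.54 Å, is longer than C5-C4, 2.01 Å.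

The bond orders are of Wiberg's kind, in the IAO basis, at B3LYP-D3(BJ)/def2-SVP. How far has each new bond come by the saddle point? In the calculation, C6-C4 has made 49% of its change in bond order at the transition state of the exo para path, and C5-C3 has made 18% of its change in bond order. Then, C6-C4 has made 49% of its change in bond order at the transition state of the endo para path, and C5-C3 has made 19% of its change in bond order. Turning to the meta set, C6-C3 has made 23% of its change in bond order at the transition state of the exo meta path, and C5-C4 has made 49% of its change in bond order. For its endo member, C6-C3 has made 23% of its change in bond order at the transition state of the endo meta path, and C5-C4 has made 50% of its change in bond order. Set bond against bond, C6-C4 is further along than C5-C3 at the transition state of the exo para path, and at the transition state of the endo para path, C5-C3 is less advanced than C6-C4. In the meta set, C5-C4 is further along than C6-C3 at the transition state of the exo meta path, and at the transition state of the endo meta path, C6-C3 is less advanced than C5-C4. The transition state is early in all four paths.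

Beyond the saddle points lie the bicyclic products. The first product named above has a reaction energy on the exo para path of -33.2 kcal/mol in electronic energy between the separate, relaxed molecules of the two sides at ωB97M-V/def2-TZVP//B3LYP-D3(BJ)/def2-SVP in the gas phase. The second has a reaction energy on the exo meta path of -32.5 kcal/mol in electronic energy between the separate, relaxed molecules of the two sides at ωB97M-V/def2-TZVP//B3LYP-D3(BJ)/def2-SVP in the gas phase. The third has a reaction energy on the endo para path of -32.7 kcal/mol in electronic energy between the separate, relaxed molecules of the two sides at ωB97M-V/def2-TZVP//B3LYP-D3(BJ)/def2-SVP in the gas phase. The fourth has a reaction energy on the endo meta path of -32.1 kcal/mol in electronic energy between the separate, relaxed molecules of the two sides at ωB97M-V/def2-TZVP//B3LYP-D3(BJ)/def2-SVP in the gas phase.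

Now the two exo paths. The exo para path is favoured over the exo meta path, of the paths computed. In numbers, the barrier in electronic energy above the separated molecules at ωB97M-V/def2-TZVP//B3LYP-D3(BJ)/def2-SVP in the gas phase of the exo meta path lies 1.2 kcal/mol above that of the exo para path. Against the endo para path, the barrier in electronic energy above the separated molecules at ωB97M-V/def2-TZVP//B3LYP-D3(BJ)/def2-SVP in the gas phase of the exo para path lies 1.3 kcal/mol below that of the endo para path. Against the endo meta path, the barrier in electronic energy above the separated molecules at ωB97M-V/def2-TZVP//B3LYP-D3(BJ)/def2-SVP in the gas phase of the exo para path lies 2.7 kcal/mol below that of the endo meta path. All four barriers span a range of 2.7 kcal/mol between the lowest and the highest value of the barrier in electronic energy above the separated molecules at ωB97M-V/def2-TZVP//B3LYP-D3(BJ)/def2-SVP in the gas phase in the series.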